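The case is this amide: `[CH2:3]1[CH2:6][C@@:8]([OH:5])([CH2:2][N:9]([C:1](=O)[c:7]2ccc(C#Cc3ccc(OC)cc3)cc2)[CH2:4]1)[CH3:10]` From the methoxy end, a benzene ring leads through an alkyne to a second benzene ring, whose C7 carries the carbonyl carbon C1, and C1 is bonded to the ring nitrogen N9. From N9 the ring runs through C2 to C8, which holds the hydroxyl oxygen O5 and the methyl carbon C10, then on through C6, C3 and C4 back to N9. Ring carbons C2 and C4 flank N9, and C8 is a fully substituted ring carbon with a defined configuration. The moving part is the chain C4-C3-C6-C8-C2-N9, which takes in the whole ring. The step is a piperidine ring passing out of its chair. The account below rests on a single computed path. The origin of the energies and geometries is OrbMol v2 (a neural network potential). From the chair the ring goes over to a twist-boat. In the chair, C10 on C8 is axial and O5 on C8 is equatorial. The path starts from this chair, which need not be the lower one.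

Before any energy was computed, a forecaster looked only at the drawing and the motion. N9 was taken to be flattened by conjugation with the carbonyl at C1, which gave the ring less torsional stiffness around N9 than a plain cyclohexane, and the barrier was placed a little below the usual carbocycle value. The axial methyl C10 was judged to face a single true syn-axial hydrogen, on C3, the other syn position being the planar N9, so its starting strain seemed modest and its partial release on twisting seemed to help the twist-boat slightly. The equatorial hydroxyl O5 looked uncrowded, and although the C8 substituents swing into flagpole-like or eclipsed positions, the forecaster reasoned that the twist form could keep C10 pseudo-equatorial-like. The amide plane was expected to stay conjugated, with little change in its strain against C2 and C4, and the aryl alkyne arm was set aside as a remote spectator. A gas-phase contact remained, a hydrogen bond from O5 to the carbonyl oxygen on C1 across C2, which the forecaster thought better placed in the twist-boat than in the chair. That contact was credited with taking a little off the end energy, and the forecaster committed to a figure on that basis.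

The calculation first fixes the geometry around C1-N9. At the top the angle sum at N9 comes to 360°; it is about 360° in the chair and about 360° in the twist-boat. The twist about C1-N9 (zero when flat) is about 15° at the top. The potential stands in for ωB97M-V in def2-TZVPD. The energies follow from that same path. Numbers mean gas-phase electronic energy, measured from the starting form. The computation returns a 10.0 kcal/mol barrier. One initial conformer stands behind the barrier. For the barrier the forecast came to 9.5 kcal/mol, 0.5 kcal/mol too low. Counted from the start, the final form is 4.6 kcal/mol higher. That leaves a barrier of 5.4 kcal/mol for the way back. This is the first leg of a ring inversion; the way on to the other chair was not computed. For end minus start the guess was 4.5 kcal/mol, 0.1 kcal/mol too low.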